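`C[C:9](=O)[O:2]/[CH:1]=[N:8]/c1ccc(Br)cc1`

As drawn, the reactant has an acetyl group joined through its carbonyl carbon C9 to O2; O2 sits on C1, a carbon with one hydrogen, and C1 is double-bonded to N8, which carries a para-bromophenyl group. The step as drawn is `C[C:9](=O)[O:2]/[CH:1]=[N:8]/c1ccc(Br)cc1>>C[C:9](=O)[N:8](c1ccc(Br)cc1)[CH:1]=[O:2]`. The step drawn here, read from left to right, is a Mumm rearrangement. The bond N8-C9 forms and O2-C9 breaks, while C1-O2 rises to a double bond and C1-N8 drops to a single bond. In the product N8 carries the acetyl group, the aryl ring and a formyl group.

The forecaster pictured a cyclic transition state with C9 roughly tetrahedral and bonded partly to N8 and O2. The forecaster reasoned that the lone pair of N8 would meet C9 on a poor trajectory. The forecaster thought that the aryl ring would slightly weaken N8 as a nucleophile. The acetyl carbonyl was mistakenly thought to be ordinary, neither activated nor deactivated, though in an O-acyl imidate like this one it is activated. The forecaster judged these features to be costly for a concerted unimolecular shift. The forecaster expected the product to gain from two amide-type linkages on one nitrogen. The new carbon-oxygen double bond should also be stronger than the carbon-nitrogen double bond lost. The forecaster thought that lost conjugation between N8 and the aryl ring would trim this gain. Overall the step should run clearly downhill.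

The level is ωB97M-V/def2-TZVP//B3LYP-D3(BJ)/def2-SVP in the gas phase, the energies are given in electronic energy and a barrier is counted from the reactant at its lowest located minimum, unless something else is named. The step has a 25.1 kcal/mol barrier at ωB97M-V/def2-TZVP//B3LYP-D3(BJ)/def2-SVP in the gas phase, in electronic energy, above the reactant at its lowest located minimum. The blind forecast of 32.0 kcal/mol for the barrier in electronic energy above the reactant at its lowest located minimum at ωB97M-V/def2-TZVP//B3LYP-D3(BJ)/def2-SVP in the gas phase was 6.9 kcal/mol too high.

Zero-point energy is the energy of vibration that a molecule retains even in its lowest vibrational state. With that term included, the step shows a 24.3 kcal/mol barrier at ωB97M-V/def2-TZVP//B3LYP-D3(BJ)/def2-SVP in the gas phase, in electronic energy with zero-point energy, above the reactant at its lowest located minimum. The next kind of energy brings a 23.9 kcal/mol barrier at ωB97M-V/def2-TZVP//B3LYP-D3(BJ)/def2-SVP in the gas phase, in enthalpy, above the reactant at its lowest located minimum. The calculation then arrives at a 25.3 kcal/mol barrier at ωB97M-V/def2-TZVP//B3LYP-D3(BJ)/def2-SVP in the gas phase, in free energy (harmonic, 1 atm), above the reactant at its lowest located minimum. The treatment of the low modes gives a 24.9 kcal/mol barrier at ωB97M-V/def2-TZVP//B3LYP-D3(BJ)/def2-SVP in the gas phase, in free energy (low modes after Grimme, 1 atm), above the reactant at its lowest located minimum. The other standard state leaves a 24.9 kcal/mol barrier at ωB97M-V/def2-TZVP//B3LYP-D3(BJ)/def2-SVP in the gas phase, in free energy (low modes after Grimme, 1 M), above the reactant at its lowest located minimum.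

The structures can also be kept fixed while the method changes: level after level on the same structures (the saddle point and the minima on both sides, from B3LYP-D3(BJ)/def2-SVP), the barrier in electronic energy above the reactant at its lowest located minimum in the gas phase reads 22.6 kcal/mol at B3LYP-D3(BJ)/def2-SVP, 22.6 kcal/mol at B3LYP-D3(BJ)/6-31G(d), 22.2 kcal/mol at B3LYP-D3(BJ)/def2-TZVP, 23.0 kcal/mol at PBE0-D3(BJ)/def2-SVP and 25.1 kcal/mol at ωB97M-V/def2-TZVP.

Two continuum treatments come last. For acetonitrile, at B3LYP-D3(BJ)/def2-SVP, in electronic energy, the SMD (solvation model based on density) continuum model of acetonitrile in place of the gas phase lowers the barrier, counted from the reactant at its lowest located minimum, by 1.2 kcal/mol. For toluene, at B3LYP-D3(BJ)/def2-SVP, in electronic energy, the SMD (solvation model based on density) continuum model of toluene in place of the gas phase lowers the barrier, counted from the reactant at its lowest located minimum, by 1.4 kcal/mol.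

The step ends on a reaction energy of -14.5 kcal/mol at ωB97M-V/def2-TZVP//B3LYP-D3(BJ)/def2-SVP in the gas phase, in electronic energy, between the minima at the two ends of the path. The blind forecast of -12.0 kcal/mol for the reaction energy in electronic energy between the reactant and the product, each at its lowest located minimum at ωB97M-V/def2-TZVP//B3LYP-D3(BJ)/def2-SVP in the gas phase was 0.5 kcal/mol too low, which counts as a hit.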